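Which bonds have to be made and broken in `C[c:5]1[n:8][n:4][n:7](-c2c(F)c(F)c(F)c(F)c2F)[n:9]1>>C[C:5]#[N+:9][N-:7]c1c(F)c(F)c(F)c(F)c1F.[N:8]#[N:4]`, read from left to right?

The bonds to be broken are C5-N8 and N7-N4, and no bond forms between two atoms that stand apart on the reactant side. As drawn, from left to right, this step is a loss of dinitrogen from a 2-substituted tetrazole to a nitrile imine.

Take the left side first. It is one neutral molecule, built on a five-membered ring of one carbon and four nitrogens. The ring carbon is C5, and it carries a methyl group. N7 is the ring nitrogen that carries the substituent, a pentafluorophenyl group: a benzene ring with fluorine on each of its five free carbons. N4 and N8 carry no substituent and are bonded to each other in the ring, N8 to C5 and N4 to N7.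

Now the right side, where two neutral molecules stand. Two cuts in a five-membered ring leave two open pieces, one of two atoms and one of three. The piece of two atoms is dinitrogen, N4 and N8 joined by a triple bond and carrying nothing else. The piece of three atoms is the nitrile imine, an unbranched chain of C5, N9 and N7, with the methyl group at one end and the pentafluorophenyl group at the other. In this chain C5-N9 is drawn as a triple bond. Formal charges appear here that the reactant does not have: a plus on N9 and a minus on N7.

Geometries, harmonic frequencies and energies are all computed at B3LYP-D3(BJ)/def2-SVP in the gas phase; in this class one molecule becomes two; both reaction energies are taken between the separate, relaxed molecules of the two sides, the reactant side's energy being taken off the product side's; free energies are for ideal gases at 298.15 K, each species at 1 atm. In electronic energy the reaction energy is 14.2 kcal/mol, in free energy -3.0 kcal/mol: this step's correction comes to -17.2 kcal/mol. -14.0 kcal/mol is the entropy term by itself: splitting one molecule into two trades vibration for translation and rotation; the remaining -3.2 kcal/mol of the correction comes from zero-point energy and thermal enthalpy. For the 8,144 computed steps of whatever class in which one molecule becomes two, the largest with 24 non-hydrogen atoms, the correction has a median of -15.1 kcal/mol, and four in five lie between -17.1 kcal/mol and -13.3 kcal/mol; without a class to go by, the estimate is the electronic reaction energy less 15.1 kcal/mol, give or take 2.0 kcal/mol. The margin is too narrow for some kinds of splitting, though, which take off about 18 kcal/mol. Among 274 counted steps of this class the median correction is -16.5 kcal/mol; -17.2 kcal/mol to -15.7 kcal/mol holds four in five; this step lies at the lower end of that range. The class's rule gives a further step's reaction energy in free energy as its electronic reaction energy less 16.5 kcal/mol, give or take 0.8 kcal/mol (how far that range reaches from its median); neither margin says how accurate a reaction energy is at this level: each measures the spread of the correction. For this step the count of molecules alone leads to -0.9 kcal/mol, the calculation to -3.0 kcal/mol: a gap of 2.1 kcal/mol, outside the count's margin of 2.0 kcal/mol. By the class's median, 14.2 kcal/mol less 16.5 kcal/mol, the estimate for this step is -2.3 kcal/mol: a gap of 0.7 kcal/mol to the computed -3.0 kcal/mol, inside the class's margin of 0.8 kcal/mol; here the class's rule comes nearer.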